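A: The forecaster had the two drawn structures, `[H]/[O+]=[C-:1]/[N:6](N)/[C:9](N)=N/C` and `C/N=[C:9](N)/[C:1](O)=[N:6]/N`, and the list of bonds that change. It had no geometry and no energy from the calculation.

B: What do the drawings say by themselves?

A: C1 bears the hydroxyl oxygen and N6. N6 bears an amino group and C9, the carbon that holds an amino group and the methylimino nitrogen. C1-C9 forms and C9-N6 breaks, so C9 moves from N6 to the neighbouring C1, and the three reacting atoms make a ring of three at the transition state.

B: And how did the forecaster get from there to a barrier?

A: The forecaster pictured C1 as a carbene carbon that would be stabilised by the lone pairs of its two heteroatom neighbours. It reasoned that the migrating carbon, being unsaturated and amino-substituted, should move more readily than a saturated alkyl group. It also reasoned that the lone pair on the ring nitrogen would have to turn partly away from the carbene carbon for the bridge to form, and that this should cost stabilisation. The forecaster expected a climb well above that of a simple alkylcarbene.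

B: And the look of the transition state?

A: The forecaster thought the step should release much energy, since a carbene would become a closed-shell product with a new carbon-nitrogen double bond. The forecaster inferred that the transition state should lie on the reactant side. It expected the forming bond to be still long and the breaking bond to be only moderately stretched.

B: Then the geometry. Where does the forming bond stand?

A: The calculation gives C1-C9 at 1.78 Å at the transition state, against C1-C9 at 1.49 Å at the product end of the path. On that length, the blind forecast of 1.95 Å for C1-C9 at the transition state came out 0.17 Å too long.

B: And the breaking bond?

A: It starts with C9-N6 at 1.43 Å at the reactant end of the path, and the calculation then gives C9-N6 at 1.64 Å at the transition state. On that length, the forecast of 1.62 Å for C9-N6 came out 0.02 Å too short, which counts as a hit.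

B: What moves in the imaginary mode?

A: The saddle point has a single imaginary frequency of 401i cm-1, and of the stretching of the two forming and breaking bonds in the imaginary mode, C1-C9 makes up 63%.

B: Now the height. What is the convention?

A: For the energies, the level is ωB97M-V/def2-TZVP//B3LYP-D3(BJ)/def2-SVP in the gas phase and the energies are given in electronic energy, unless something else is named; a barrier is counted from the minimum at the reactant end of the path. The calculation gives a barrier in electronic energy above the minimum at the reactant end of the path at ωB97M-V/def2-TZVP//B3LYP-D3(BJ)/def2-SVP in the gas phase that comes to 39.7 kcal/mol. On the barrier, the blind forecast of 28.0 kcal/mol for the barrier in electronic energy above the minimum at the reactant end of the path at ωB97M-V/def2-TZVP//B3LYP-D3(BJ)/def2-SVP in the gas phase came out 11.7 kcal/mol too low.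

B: And the other end of the path?

A: The calculation gives a reaction energy in electronic energy between the minima at the two ends of the path at ωB97M-V/def2-TZVP//B3LYP-D3(BJ)/def2-SVP in the gas phase that comes to -34.0 kcal/mol.

B: How far have the bonds come at the saddle point?

A: A word on terms: by bond order is meant the Wiberg bond order in the IAO basis, by charge the IAO charge, at B3LYP-D3(BJ)/def2-SVP. By the calculation, C1-C9 has made 48% of its change in bond order at the transition state, and C9-N6 has made 40% of its change in bond order. As an average, the two forming and breaking bonds have made 44% of their change in bond order on average.

B: Which leaves the position of the transition state.

A: On the position, the blind forecast that the transition state would be early does not hold: the transition state is central.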